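What sits on the atoms that react? The step as drawn is `[CH2:6]=[NH+:7][CH2-:2].C[C:8]#[C:4]c1ccco1>>C[C:8]1=[C:4](c2ccco2)[CH2:2][NH:7][CH2:6]1`. C2 and C6 are bare methylene ends on either side of N7, which bears one hydrogen and the positive charge, while C2 bears the negative charge. Across the triple bond, C8 carries a methyl group and C4 a furan ring. Which bonds have to form? C6-C8 and C2-C4 are the new bonds. The product holds a ring of five atoms, and C8-C4 is drawn there as a double bond next to the furan ring.

The step drawn here, read from left to right, is a 1,3-dipolar cycloaddition of an azomethine ylide to an alkyne.

What could be foreseen from the drawing alone? The forecaster judged the ylide highly reactive for its high frontier orbitals and its unsubstituted ends. It reasoned that the methyl group and the furan ring should make the alkyne a poorer acceptor. The forecaster expected the dipole's reactivity to outweigh that penalty. On the energy of the whole step, the forecaster reasoned that two new carbon-carbon sigma bonds should outweigh the loss of one alkyne pi bond and the ylide's pi system. It thought that conjugation with the furan ring should temper this slightly. The forecaster expected the step to release energy.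

How high is the saddle point, and on what terms? Unless something else is named, barriers are counted from the separated molecules and given in electronic energy, in the gas phase, at ωB97M-V/def2-TZVP//B3LYP-D3(BJ)/def2-SVP. The calculation finds a barrier of 1.7 kcal/mol at ωB97M-V/def2-TZVP//B3LYP-D3(BJ)/def2-SVP in the gas phase, in electronic energy, above the separated molecules. The blind forecast of 8.0 kcal/mol for the barrier in electronic energy above the separated molecules at ωB97M-V/def2-TZVP//B3LYP-D3(BJ)/def2-SVP in the gas phase proved 6.3 kcal/mol too high.

Does the starting point matter? The climb comes out as a barrier of 4.7 kcal/mol at ωB97M-V/def2-TZVP//B3LYP-D3(BJ)/def2-SVP in the gas phase, in electronic energy, above the complex of the two partners.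

What does the kind of energy change? The next entry is a barrier of 3.3 kcal/mol at ωB97M-V/def2-TZVP//B3LYP-D3(BJ)/def2-SVP in the gas phase, in electronic energy with zero-point energy, above the separated molecules. At B3LYP-D3(BJ)/def2-SVP in the gas phase, electronic energy with zero-point energy in place of electronic energy raises the barrier, counted from the separated molecules, by 1.6 kcal/mol. And enthalpy? The saddle point stands at a barrier of 2.6 kcal/mol at ωB97M-V/def2-TZVP//B3LYP-D3(BJ)/def2-SVP in the gas phase, in enthalpy, above the separated molecules. At B3LYP-D3(BJ)/def2-SVP in the gas phase, enthalpy in place of electronic energy moves the barrier, counted from the separated molecules, by 0.9 kcal/mol: the two values count as about the same. What of free energy? The computed value is a barrier of 15.1 kcal/mol at ωB97M-V/def2-TZVP//B3LYP-D3(BJ)/def2-SVP in the gas phase, in free energy (harmonic, 1 atm), above the separated molecules. At B3LYP-D3(BJ)/def2-SVP in the gas phase, free energy (harmonic, 1 atm) in place of electronic energy raises the barrier, counted from the separated molecules, by 13.4 kcal/mol.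

The soft vibrations need a closer look. The treatment of low modes after Grimme gives each vibration an entropy between that of a harmonic oscillator and that of a free rotor, closer to the rotor the softer the vibration, while zero-point energy and enthalpy stay harmonic. With it, the step has a barrier of 15.4 kcal/mol at ωB97M-V/def2-TZVP//B3LYP-D3(BJ)/def2-SVP in the gas phase, in free energy (low modes after Grimme, 1 atm), above the separated molecules. At B3LYP-D3(BJ)/def2-SVP in the gas phase, free energy (low modes after Grimme, 1 atm) in place of electronic energy raises the barrier, counted from the separated molecules, by 13.7 kcal/mol.

And the standard state? The harmonic treatment yields a barrier of 13.2 kcal/mol at ωB97M-V/def2-TZVP//B3LYP-D3(BJ)/def2-SVP in the gas phase, in free energy (harmonic, 1 M), above the separated molecules. The treatment of low modes yields a barrier of 13.5 kcal/mol at ωB97M-V/def2-TZVP//B3LYP-D3(BJ)/def2-SVP in the gas phase, in free energy (low modes after Grimme, 1 M), above the separated molecules.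

Where does the step lead? The path has a reaction energy of -84.5 kcal/mol at ωB97M-V/def2-TZVP//B3LYP-D3(BJ)/def2-SVP in the gas phase, in electronic energy, between the minima at the two ends of the path. The calculation also holds a reaction energy of -78.0 kcal/mol at B3LYP-D3(BJ)/def2-SVP in the gas phase, in electronic energy, between the minima at the two ends of the path. The step shows a reaction energy of -88.1 kcal/mol at ωB97M-V/def2-TZVP//B3LYP-D3(BJ)/def2-SVP in the gas phase, in electronic energy, between the separate, relaxed molecules of the two sides. The blind forecast of -63.0 kcal/mol for the reaction energy in electronic energy between the separate, relaxed molecules of the two sides at ωB97M-V/def2-TZVP//B3LYP-D3(BJ)/def2-SVP in the gas phase proved 25.1 kcal/mol too high.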